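In the diene `[CH2:7]=[CH:4]/[CH:9]=[CH:6]/Br` a bromine atom sits on C6, one of the two reacting ends, while the other end, C7, is a plain methylene group. The partner `[CH2:3]=[CH2:2]` carries only hydrogen on C2 and C3. As drawn, C7-C3 forms and C6-C2 forms, which closes a six-membered carbon ring in `Br[C@@H:6]1[CH:9]=[CH:4][CH2:7][CH2:3][CH2:2]1` with the bromine on a saturated ring carbon. C7-C4 drops to a single bond, C9-C6 drops to a single bond, C3-C2 drops to a single bond, and C4-C9 rises to a double bond.

The forecaster reasoned that a partner without any substituent should leave the barrier close to that of the unsubstituted diene. The forecaster thought that the halogen would change the orbital match very little, but that its size at the C6 end should push the barrier up somewhat. It reasoned that turning the diene into the shape needed for ring closure would add a small cost. For the reaction energy the forecaster expected a strong release from trading pi bonds for sigma bonds. The forecaster thought that the bromine might trim this release slightly.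

A convention comes before any energy: barriers are counted from the separated molecules; unless something else is named they are given in electronic energy, in the gas phase, at ωB97M-V/def2-TZVP//B3LYP-D3(BJ)/def2-SVP. For this saddle point the calculation gives a barrier in electronic energy above the separated molecules at ωB97M-V/def2-TZVP//B3LYP-D3(BJ)/def2-SVP in the gas phase that comes to 21.2 kcal/mol. The blind forecast of 24.5 kcal/mol for the barrier in electronic energy above the separated molecules at ωB97M-V/def2-TZVP//B3LYP-D3(BJ)/def2-SVP in the gas phase was 3.3 kcal/mol too high. The products lie at a -49.9 kcal/mol reaction energy in electronic energy between the separate, relaxed molecules of the two sides at ωB97M-V/def2-TZVP//B3LYP-D3(BJ)/def2-SVP in the gas phase. On the energy of reaction, the blind forecast of -38.0 kcal/mol for the reaction energy in electronic energy between the separate, relaxed molecules of the two sides at ωB97M-V/def2-TZVP//B3LYP-D3(BJ)/def2-SVP in the gas phase was 11.9 kcal/mol too high.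

The same saddle point can be quoted in other kinds of energy. With the vibrational ground level included one obtains a barrier in electronic energy with zero-point energy above the separated molecules at ωB97M-V/def2-TZVP//B3LYP-D3(BJ)/def2-SVP in the gas phase that comes to 23.6 kcal/mol. The enthalpy of activation is the difference in enthalpy between the transition state and the starting molecules, that is, the electronic difference with zero-point and thermal terms included. Here it appears as a barrier in enthalpy above the separated molecules at ωB97M-V/def2-TZVP//B3LYP-D3(BJ)/def2-SVP in the gas phase that comes to 22.3 kcal/mol. Next comes a barrier in free energy (harmonic, 1 atm) above the separated molecules at ωB97M-V/def2-TZVP//B3LYP-D3(BJ)/def2-SVP in the gas phase that comes to 35.0 kcal/mol. Treating the low modes differently leaves a barrier in free energy (low modes after Grimme, 1 atm) above the separated molecules at ωB97M-V/def2-TZVP//B3LYP-D3(BJ)/def2-SVP in the gas phase that comes to 35.0 kcal/mol. A change of standard state yields a barrier in free energy (low modes after Grimme, 1 M) above the separated molecules at ωB97M-V/def2-TZVP//B3LYP-D3(BJ)/def2-SVP in the gas phase that comes to 33.1 kcal/mol.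

The level of theory is the second variable: keeping the structures of the saddle point and of the minima on both sides as B3LYP-D3(BJ)/def2-SVP gave them, the barrier in electronic energy above the separated molecules in the gas phase is 15.3 kcal/mol at B3LYP-D3(BJ)/def2-SVP, 19.9 kcal/mol at M06-2X/def2-TZVP, 13.5 kcal/mol at PBE0-D3(BJ)/def2-SVP, 15.5 kcal/mol at PBE0-D3(BJ)/def2-TZVP and 21.2 kcal/mol at ωB97M-V/def2-TZVP. Against the level of the geometry, going from B3LYP-D3(BJ)/def2-SVP to M06-2X/def2-TZVP//B3LYP-D3(BJ)/def2-SVP, in electronic energy in the gas phase, raises the barrier, counted from the separated molecules, by 4.6 kcal/mol. In the same way, going from B3LYP-D3(BJ)/def2-SVP to PBE0-D3(BJ)/def2-SVP//B3LYP-D3(BJ)/def2-SVP, in electronic energy in the gas phase, lowers the barrier, counted from the separated molecules, by 1.8 kcal/mol. With the bigger basis, going from B3LYP-D3(BJ)/def2-SVP to PBE0-D3(BJ)/def2-TZVP//B3LYP-D3(BJ)/def2-SVP, in electronic energy in the gas phase, moves the barrier, counted from the separated molecules, by 0.2 kcal/mol, which counts as about the same. The medium is the remaining variable: going from the gas phase to the SMD (solvation model based on density) continuum model of toluene at B3LYP-D3(BJ)/def2-SVP, in electronic energy, moves the barrier, counted from the separated molecules, by 0.5 kcal/mol, which counts as about the same. Finally, going from the gas phase to the SMD (solvation model based on density) continuum model of acetonitrile at B3LYP-D3(BJ)/def2-SVP, in electronic energy, moves the barrier, counted from the separated molecules, by 0.6 kcal/mol, which counts as about the same.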